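The question: how high is the barrier for `C[C@H:3]1[CH:6]=[C:4](c2ccc(Br)cc2)[CH2:9][C:7](=O)[O:5]1>>C/[CH:3]=[CH:6]\[C:4](c1ccc(Br)cc1)=[CH2:9].O=[C:7]=[O:5]`, and by how much does that number differ from one level of theory to the next?

Two bonds have to break, C9-C7 and C3-O5. No link between unbonded atoms has to be made. C9-C4 rises to a double bond, C6-C3 rises to a double bond, and O5-C7 rises to a double bond, while C4-C6 drops to a single bond. The drawn reactant holds a six-membered ring with one oxygen atom in it. The bromophenyl group stands on C4 and the methyl group on C3. C7 and O5 end up in carbon dioxide, and the four remaining ring atoms, C3, C6, C4 and C9, make up the backbone of the diene.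

As drawn, from left to right, this step is a retro-hetero-Diels-Alder loss of carbon dioxide from a 3,6-dihydro-2-pyranone to a diene.

The saddle point and the minima on both sides were optimised at B3LYP-D3(BJ)/def2-SVP in gas phase, and every other level here is a single point on those structures. Three questions are open. How high is the barrier at the level of the geometry? What happens to it when only the basis set changes? What happens when only the functional changes?

Start at the level of the geometry: what follows is electronic energy at B3LYP-D3(BJ)/def2-SVP in the gas phase wherever nothing else is named, with each barrier counted from the reactant at its lowest located minimum. The step then has a barrier of 42.3 kcal/mol in electronic energy above the reactant at its lowest located minimum at B3LYP-D3(BJ)/def2-SVP in the gas phase. For the loss of carbon dioxide, the calculation gives a reaction energy in electronic energy between the separate, relaxed molecules of the two sides at B3LYP-D3(BJ)/def2-SVP in the gas phase that comes to 6.6 kcal/mol.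

Now the basis set changes and the functional stays. The step here has a barrier of 39.1 kcal/mol in electronic energy above the reactant at its lowest located minimum at B3LYP-D3(BJ)/def2-TZVP//B3LYP-D3(BJ)/def2-SVP in the gas phase. The two sides are separated by a reaction energy in electronic energy between the separate, relaxed molecules of the two sides at B3LYP-D3(BJ)/def2-TZVP//B3LYP-D3(BJ)/def2-SVP in the gas phase that comes to 0.3 kcal/mol. In electronic energy in the gas phase, the change from B3LYP-D3(BJ)/def2-SVP to B3LYP-D3(BJ)/def2-TZVP//B3LYP-D3(BJ)/def2-SVP lowers the barrier, counted from the reactant at its lowest located minimum, by 3.2 kcal/mol.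

Next the basis set returns to that of the geometry, and the functional is exchanged. This single point yields a barrier of 47.7 kcal/mol in electronic energy above the reactant at its lowest located minimum at PBE0-D3(BJ)/def2-SVP//B3LYP-D3(BJ)/def2-SVP in the gas phase. For the two sides, it yields a reaction energy in electronic energy between the separate, relaxed molecules of the two sides at PBE0-D3(BJ)/def2-SVP//B3LYP-D3(BJ)/def2-SVP in the gas phase that comes to 13.4 kcal/mol. In electronic energy in the gas phase, the change from B3LYP-D3(BJ)/def2-SVP to PBE0-D3(BJ)/def2-SVP//B3LYP-D3(BJ)/def2-SVP raises the barrier, counted from the reactant at its lowest located minimum, by 5.4 kcal/mol.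

One further single point remains. Here the step has a barrier of 50.5 kcal/mol in electronic energy above the reactant at its lowest located minimum at ωB97X-D/def2-SVP//B3LYP-D3(BJ)/def2-SVP in the gas phase. The two sides are separated by a reaction energy in electronic energy between the separate, relaxed molecules of the two sides at ωB97X-D/def2-SVP//B3LYP-D3(BJ)/def2-SVP in the gas phase that comes to 9.8 kcal/mol. In electronic energy in the gas phase, the change from B3LYP-D3(BJ)/def2-SVP to ωB97X-D/def2-SVP//B3LYP-D3(BJ)/def2-SVP raises the barrier, counted from the reactant at its lowest located minimum, by 8.2 kcal/mol. Outside that comparison, ωB97M-V/def2-TZVP, which benchmarks usually find more accurate, gives this step a barrier of 48.8 kcal/mol and a reaction energy of +6.0 kcal/mol on the same geometries.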